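`FC([F:1])(F)[c:4]1[c:10]([cH:3]ccc1)-[c:2]1[c:5]([nH]c(C(=O)Nc2ccc(cc2)S(C)(=O)=O)[c:8]1[CH3:6])[CH3:7]`

A: Here are a pyrrole and two benzene rings. One benzene ring sits on the pyrrole through the single bond C2-C10. The other is attached through an amide at the pyrrole carbon next to C8, and it carries a methylsulfonyl group opposite the amide nitrogen. The drawing: `FC([F:1])(F)[c:4]1[c:10]([cH:3]ccc1)-[c:2]1[c:5]([nH]c(C(=O)Nc2ccc(cc2)S(C)(=O)=O)[c:8]1[CH3:6])[CH3:7]`

B: The moving part is C2-C10, with the benzene ring swinging about it. What sort of motion is that?

A: No bond forms or breaks: this is a biaryl-type turn through the plane.

B: What flanks that bond?

A: Next to the axis, C8 bears a methyl group, C5 bears a methyl group, C3 bears a hydrogen and C4 bears a trifluoromethyl group.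

B: Where do the figures come from?

A: The neural network potential OrbMol v2 provided geometries and energies.

B: The forecaster saw only the drawing and the motion, and read the bond as crowded on nearly every side. The forecaster reasoned that the rings would start close to square, which kept the trifluoromethyl group away from both methyls, with a small tilt because the pyrrole neighbours differed and the fluorines might seek methyl hydrogens. In the flat form, the easy side was taken to be the methyl at C5 meeting the hydrogen at C3. The hard side was the methyl at C8 sliding past the trifluoromethyl group at C4, and the forecaster judged that this methyl, buttressed by the amide carbonyl unit, could not lean away freely, which made this contact the one that set the barrier. Some relief seemed available, as the pyrrole splayed its outer bonds wider than a benzene ring would, the central bond could stretch, the rings could bend, and the trifluoromethyl group could rotate to present a gap between fluorines. The forecaster therefore placed the barrier beneath that of a comparably substituted biphenyl, yet still high.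

A: Now the calculation. The angle between the two ring planes goes from about 80° before the turn to 6° at the transition state and to about 90° after the turn. For the twist at the start the guess, 80°, equals what was computed.

B: Which way round do the rings pass?

A: At the saddle point C5 faces C3 and C8 faces C4. The torsion C5-C2-C10-C4 is 171° in the transition state.

B: How tight are the contacts?

A: Where C5 passes C3, the nearest approach is H7···H3 at 1.93 Å. At the saddle point, where C8 meets C4, H6···F1 is down to 2.13 Å.

B: What happens in the framework around the moving bond?

A: Before the turn C2-C10 is 1.48 Å, at the transition state 1.51 Å, after the turn 1.48 Å. Before the turn the angle C8-C2-C10 is 125°, at the transition state 134°, after the turn 126°.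

B: What stands behind those geometries?

A: The potential approximates ωB97M-V/def2-TZVPD.

B: And the energy?

A: The measure is gas-phase electronic energy, from the first minimum, where nothing else is named. The turn passes through a saddle point 28.1 kcal/mol above the start in electronic energy, accompanied by a free energy barrier of 31.1 kcal/mol at 298 K (low modes treated after Grimme). The path began from a single initial conformer.

B: How did the forecast fare?

A: The guess of 22.0 kcal/mol for the barrier in electronic energy came out 6.1 kcal/mol too low.

B: How do the two ends compare?

A: The end minus the start comes to 0.4 kcal/mol in electronic energy, and the two count as level. In free energy at 298 K the end lies at 0.1 kcal/mol against the start.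

B: Was the other way round followed as well?

A: The passage with C5 facing C4 was not computed.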